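One change, and I start there: the aldehyde carries a 2-furyl group in one member, `O=CCc1ccco1`, and a 3-furyl group in the other, `O=CCc1ccoc1`. Everything else is identical. The partner in both is the bromofuran `Br[c:6]1o[cH:3][cH:1][cH:9]1`. I write out the 3-furyl reaction: `Br[c:6]1o[cH:3][cH:1][cH:9]1.c1cc(C[CH:8]=[O:4])co1>>Br[C@:6]12O[C@H:3]([CH:1]=[CH:9]1)[C@H:8](Cc1ccoc1)[O:4]2`.

I read it atom by atom. C3 and C6 are the ring carbons beside the furan oxygen, and C6 bears the bromine. C8 is the aldehyde carbon and O4 its oxygen. Two bonds form: C3-C8 and C6-O4. C1-C9 rises to a double bond. C3-C1 and C9-C6 drop to single bonds, and C8-O4 drops to a single bond.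

Where is the change? The furyl group sits on the methylene attached to C8. That places it two bonds from C8, on no atom that gains a bond. What does the switch do to the barrier? Which new bond do I ask about first? Where does each reaction end?

I need energies now. The setting, unless another is named: electronic energy, ωB97M-V/def2-TZVP//B3LYP-D3(BJ)/def2-SVP, the gas phase, with a barrier measured from the separated molecules. In the calculation, from the 2-furyl member to the 3-furyl member the barrier in electronic energy above the separated molecules at ωB97M-V/def2-TZVP//B3LYP-D3(BJ)/def2-SVP in the gas phase goes up by 1.2 kcal/mol, from 22.1 kcal/mol to 23.3 kcal/mol.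

Now each transition state. Each member has an endo one, with the reacting atoms in a ring of six. Bond orders are Wiberg bond orders in the IAO basis, at B3LYP-D3(BJ)/def2-SVP. The furyl group hangs off the methylene on C8. I take up C3-C8, then C6-O4. How far has each come? In the calculation, the two members are about the same in the mean share of their change in bond order that the two forming bonds have made, the share of its change in bond order that C3-C8 has made, the share of its change in bond order that C6-O4 has made and the synchronicity, all at the transition state.

Which bond is further along inside each member? At the transition state of the 2-furyl member, C6-O4 is less advanced than C3-C8. I check the second member too, and at the transition state of the 3-furyl member, C3-C8 is further along than C6-O4. Where on the path do the two saddle points stand? The transition state is central in both members.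

Then the end of the step. The 3-furyl reaction gives `Br[C@@:6]12[CH:9]=[CH:1][C@@H:3](O1)[C@H:8](Cc1ccoc1)[O:4]2` and the 2-furyl reaction gives `Br[C@:6]12[CH:9]=[CH:1][C@H:3](O1)[C@@H:8](Cc1ccco1)[O:4]2`, with C6 bearing the bromine and two oxygens. Side by side, the reaction energy in electronic energy between the separate, relaxed molecules of the two sides at ωB97M-V/def2-TZVP//B3LYP-D3(BJ)/def2-SVP in the gas phase for the 2-furyl member, -2.8 kcal/mol, is lower than that for the 3-furyl member, -1.2 kcal/mol.

I go back to the barriers once more, and in the calculation that made the geometries the barrier in electronic energy above the separated molecules at B3LYP-D3(BJ)/def2-SVP in the gas phase for the 2-furyl member, 20.4 kcal/mol, is lower than that for the 3-furyl member, 21.7 kcal/mol.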